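`C[C@@H:4]1[N:5]=[N:3][CH2:9][CH:8]=[C:1]1Br>>C/[CH:4]=[C:1](/Br)[CH:8]=[CH2:9].[N:5]#[N:3]`

`C[Si](C)(C)O[C:1]1=[CH:8][CH2:9][N:3]=[N:5][C@H:4]1C>>C[Si](C)(C)O/[C:1](=[CH:4]/C)[CH:8]=[CH2:9].[N:5]#[N:3]`

Read from left to right, both reactions drawn here are of one class: each is a retro-Diels-Alder loss of dinitrogen from a 3,6-dihydropyridazine to a diene.

The one change between the two structures is the group on C1: a bromine atom in the bromo member, a trimethylsiloxy group, attached through its oxygen, in the trimethylsiloxy member. Everything else in the two reactants is identical. Each is a six-membered ring holding two adjacent nitrogen atoms. Going round it: C1 is double-bonded to C8, C8 is bonded to the methylene carbon C9, C9 to N3, N3 is double-bonded to N5, N5 is bonded to C4, and C4 is bonded to C1. C4 is a stereocentre carrying a methyl group and a hydrogen.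

In both members, C4-N5 breaks and C9-N3 breaks. No bond forms between atoms that were apart in the ring. C1-C8 drops to a single bond, C4-C1 rises to a double bond, C8-C9 rises to a double bond, and N3-N5 rises to a triple bond. The changed group stands on C1, an atom in neither breaking bond, directly next to C4, one end of C4-N5. The products are dinitrogen, made of N3 and N5, and an open-chain diene with double bonds C8-C9 and C4-C1, the methyl group on C4 and the changed group still on C1.

A gap is called only where it is larger than 1.0 kcal/mol; the kind of energy and the medium stay the same throughout: electronic energy, in the gas phase; the two barriers have one kind of zero: the reactant at its lowest located minimum; the energies at both levels rest on the geometries optimised at B3LYP-D3(BJ)/def2-SVP.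

The bromo member's barrier stands at 13.1 kcal/mol and the trimethylsiloxy member's at 16.2 kcal/mol at B3LYP/def2-SVP: the bromo member has the lower one, by 3.1 kcal/mol.

For the bromo member the barrier at B3LYP-D3(BJ)/def2-SVP is 13.1 kcal/mol, for the trimethylsiloxy member it is 14.6 kcal/mol: the two lie 1.5 kcal/mol apart, and the bromo member has the lower barrier.

The barriers move by 0.0 kcal/mol for the bromo member and by -1.6 kcal/mol for the trimethylsiloxy member between B3LYP/def2-SVP and B3LYP-D3(BJ)/def2-SVP; with its sign, as the trimethylsiloxy member's barrier less the bromo member's, the gap reads +3.1 kcal/mol and then +1.5 kcal/mol: a move of 1.6 kcal/mol.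

With 315 pairs of 253 reactions of this class counted, a single barrier moves by a median of 0.4 kcal/mol, the gap of a pair by a median of 0.3 kcal/mol, signs left aside; eight of ten gaps keep within 0.8 kcal/mol; 159 of the pairs have a gap that is called at B3LYP/def2-SVP: at B3LYP-D3(BJ)/def2-SVP the order is kept in 128 of these, turned round in 1 and too close to call in 30; the count holds this pair too.

For a further pair of this class, the estimate of the gap at B3LYP-D3(BJ)/def2-SVP is the gap at B3LYP/def2-SVP, to within 0.8 kcal/mol in eight cases of ten; a single barrier moves further, though by less than twice as much: 0.4 kcal/mol in the median against 0.3 kcal/mol; the 0.8 kcal/mol comes from the spread of the gaps' moves and holds nothing of the error of either level.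

Here the gap moves by 1.6 kcal/mol and so lies beyond the 0.8 kcal/mol that eight of ten keep; the bromo member has the lower barrier at B3LYP/def2-SVP and at B3LYP-D3(BJ)/def2-SVP alike: the order holds.

How often such an estimate holds was counted on some computed cases of the class; for further cases it may hold less often.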